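What barrier and what reaction energy does the step `C=[CH:3][C@H:5](C)[C:8](O)(O)[CH:6]=O>>C[CH:5]=[C:8](O)O.C=[CH:3][CH:6]=O` have at each of three levels of theory? C6-C3 has to form, C8-C6 and C5-C3 have to break, and C8-C5 rises to a double bond. In the reactant, C5 is a stereocentre: it carries a methyl group and a hydrogen and is bonded to C8 and to C3, the inner carbon of a vinyl group. C8 bears two hydroxyl groups and is bonded to the aldehyde carbon C6. One molecule gives two. C5 and C8 stay bonded in one product, with the methyl group still on C5 and both hydroxyl groups still on C8. The other product holds the vinyl group on the aldehyde carbon, with the terminal methylene still on C3 and the aldehyde oxygen still on C6.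

At the saddle point, the reacting atoms C3, C5, C8 and C6 form a ring of four atoms. This saddle point and the minima on both sides were optimised at B3LYP-D3(BJ)/def2-SVP, and the other two levels are single points on those structures. Three questions are open. How high is the barrier at the level of the optimisation? What does each single point give for it? And what reaction energy belongs to each level?

The level is B3LYP-D3(BJ)/def2-SVP in the gas phase and the energies are given in electronic energy, unless something else is named; a barrier is counted from the minimum at the reactant end of the path. For the step as drawn, the calculation finds a 72.5 kcal/mol barrier in electronic energy above the minimum at the reactant end of the path at B3LYP-D3(BJ)/def2-SVP in the gas phase. The same path carries a reaction energy of 10.3 kcal/mol in electronic energy between the minima at the two ends of the path at B3LYP-D3(BJ)/def2-SVP in the gas phase.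

The next level to take is B3LYP/def2-SVP, which keeps the basis set and leaves out the dispersion term. Its single points yield a 72.7 kcal/mol barrier in electronic energy above the minimum at the reactant end of the path at B3LYP/def2-SVP//B3LYP-D3(BJ)/def2-SVP in the gas phase. For the two ends they yield a reaction energy of 6.7 kcal/mol in electronic energy between the minima at the two ends of the path at B3LYP/def2-SVP//B3LYP-D3(BJ)/def2-SVP in the gas phase. How far does the dispersion term move the barrier? At B3LYP-D3(BJ)/def2-SVP, in electronic energy, the D3(BJ) dispersion term moves the barrier, counted from the minimum at the reactant end of the path, by 0.2 kcal/mol, which counts as about the same.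

The remaining level, M06-2X/def2-TZVP, differs in functional and in basis set. Single points there give a 77.6 kcal/mol barrier in electronic energy above the minimum at the reactant end of the path at M06-2X/def2-TZVP//B3LYP-D3(BJ)/def2-SVP in the gas phase. For the two ends they give a reaction energy of 14.2 kcal/mol in electronic energy between the minima at the two ends of the path at M06-2X/def2-TZVP//B3LYP-D3(BJ)/def2-SVP in the gas phase. Set against B3LYP-D3(BJ)/def2-SVP, M06-2X/def2-TZVP//B3LYP-D3(BJ)/def2-SVP raises the barrier, counted from the minimum at the reactant end of the path, by 5.1 kcal/mol, both in electronic energy in the gas phase.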